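`C[N-:5][N+:7]#[C:4]C(F)(F)F.CO[C:1](C)=[CH2:9]>>CO[C@@:1]1(C)[C:4](C(F)(F)F)=[N:7][N:5](C)[CH2:9]1`

`C[N-:5][N+:7]#[C:4]C(F)(F)F.C[C:1](C)=[CH2:9]>>C[N:5]1[N:7]=[C:4](C(F)(F)F)[C:1](C)(C)[CH2:9]1`

The two reactions shown share their class: either one, taken from left to right as drawn, is a 1,3-dipolar cycloaddition of a nitrile imine to an alkene.

The one change between the two drawings is at C1: the methoxy member has a methoxy group there, and the methyl member has a methyl group. The left-hand side of each reaction holds two separate molecules. One is the nitrile imine: N5 bears a methyl group and the negative charge, N7 bears the positive charge, and a triple bond joins N7 to C4, which bears a trifluoromethyl group. The other is the alkene, with a double bond between C1 and the methylene end, C9. In the methoxy member C1 carries a methoxy group and a methyl group; in the methyl member it carries two methyl groups. The right-hand side of each reaction holds one molecule, a five-membered ring of C1, C4, N7, N5 and C9. Two new bonds appear there, C4-C1 and N5-C9. C1-C9 drops to a single bond, and C4-N7 drops to a double bond. The charges on N5 and N7 are gone. The varied group sits directly on C1, an atom whose bonds change: on the left at one end of the double bond, on the right on the ring carbon joined to C4 and C9.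

A difference of 1.0 kcal/mol or less is too close to call; above that, the lower reaction energy is the more negative or less positive one; what is compared throughout is the electronic reaction energy in the gas phase; at neither level is a structure relaxed again: reactants and products stand as optimised at B3LYP-D3(BJ)/def2-SVP; one definition serves both members: right-hand side less left-hand side, taken between the separate, relaxed molecules of the two sides. At B3LYP-D3(BJ)/def2-SVP, -64.4 kcal/mol is computed as the reaction energy of the methoxy member, -69.1 kcal/mol as that of the methyl member; the two differ by 4.7 kcal/mol, with the methyl member the lower. Taken at B3LYP-D3(BJ)/def2-TZVP, the reaction energy is -55.0 kcal/mol in the methoxy member's case and -60.1 kcal/mol in the methyl member's: a difference of 5.1 kcal/mol, and the methyl member lies lower. On paper, the methyl member's reaction forwards and the methoxy member's backwards add up to an exchange, whose energy is the methyl member's reaction energy less the methoxy member's. On going from B3LYP-D3(BJ)/def2-SVP to B3LYP-D3(BJ)/def2-TZVP the reaction energy of the methoxy member shifts by +9.4 kcal/mol, the one of the methyl member by +9.0 kcal/mol; the difference between the two changes by 0.4 kcal/mol, from -4.7 kcal/mol to -5.1 kcal/mol. In this class, where 149 pairs of 178 reactions are counted, one reaction energy shifts by 6.9 kcal/mol and a pair's difference by 0.4 kcal/mol (median sizes); in eight pairs out of ten the difference changes by 1.1 kcal/mol at most; 101 pairs can be ranked at B3LYP-D3(BJ)/def2-SVP, and at B3LYP-D3(BJ)/def2-TZVP the ranking is unchanged in 89, reversed in 1 and lost, as too close, in 11; this pair is part of that count. If a further pair from the class is to be judged, carry the difference at B3LYP-D3(BJ)/def2-SVP over unchanged; eight times out of ten the difference at B3LYP-D3(BJ)/def2-TZVP lies within 1.1 kcal/mol of that; the ranking is kept in 89 of 101 ranked pairs; for a single reaction energy the median shift is 6.9 kcal/mol, two times the difference's 0.4 kcal/mol or more; whether either level is right in itself, these counts do not say. The rule, applied to this pair, misses by 0.4 kcal/mol, within the 1.1 kcal/mol allowed; the methyl member stays the lower member, at B3LYP-D3(BJ)/def2-SVP and at B3LYP-D3(BJ)/def2-TZVP.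

How often such an estimate holds was counted on some computed cases of the class; for further cases it may hold less often.

On the same geometries the more reliable ωB97M-V/def2-TZVP gives reaction energies of -67.8 kcal/mol for the methoxy member and -73.0 kcal/mol for the methyl member.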